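How far along its path does the saddle point of this step lie, and where does that stand among steps of its kind?

Let us begin at the reactant end of the path, before any bond has started to change, and take the whole reaction as drawn: `COC(OC)[C@H:5]1[CH:8]=[N:2][CH2:6]1>>COC(OC)/[CH:5]=[CH:8]/[N:2]=[CH2:6]`. The molecule on the left, `COC(OC)[C@H:5]1[CH:8]=[N:2][CH2:6]1`, holds a four-membered ring. Going round that ring from the substituted carbon, we meet C5, C8, N2 and C6, and then come back to C5. C8 and N2 are joined by a double bond. N2 and C6 are joined by a single bond, C6 and C5 by another, and C5 and C8 by a third. The ring thus has three single links and one double link.

Now look at what each ring atom carries. C5 bears one hydrogen and a side chain: a single carbon that holds two methoxy groups and one hydrogen of its own. C5 is also the stereocentre of the reactant, drawn with a defined configuration. C8 bears one hydrogen, C6 is a methylene carbon with two hydrogens, and N2 carries nothing beyond its two ring links. The side chain thus stands on one end of the bond that breaks, and C6, at the other end, bears hydrogens alone.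

The molecule on the right, `[CH2:6]=[N:2]/[CH:8]=[CH:5]/C(OC)OC`, is an open chain. Reading along it from the side chain, the atoms run C5, C8, N2, C6, and C6 is now a methylene end. The chain has two double bonds with a single bond between them.

The step drawn here, read from left to right, is a four-electron ring opening of a 1-azetine.

Now compare the two drawings, bond by bond. C5-C6 breaks, and that link of the ring is lost. C5-C8, single in the ring, rises to a double bond. N2-C6, also single in the ring, rises to a double bond. C8-N2, the double bond of the ring, drops to a single bond. The drawing marks C5-C8 in the product as trans, with the side chain and N2 on opposite sides. In the product C5 carries one hydrogen, the side chain and its double bond to C8, and the drawing marks no stereocentre there. Both methoxy groups stay where they were, on the side chain, and the side chain stays on C5.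

How far a bond has come means the share that it has made of its change in Wiberg bond order between the path's two ends; energies are electronic, at B3LYP-D3(BJ)/def2-SVP, in the gas phase, counted from the minimum at the reactant end of the path.

The barrier comes to 33.3 kcal/mol, the reaction energy to -6.9 kcal/mol.

At the saddle point C5-C6 measures 2.11 Å (bond order 0.59).

The breaking bond has come 42% of its way at the saddle point; the 284 steps of its class computed alike show a median of 46%, eight of ten between 44% and 50%: this step lies under the lower end of that span.

Of these steps the half with a reaction energy of -6.2 kcal/mol or under has its saddle points at a median of 45%, the other half at 47%: in this class the bonds have come less far at the saddle points of the more downhill steps; this step is of the more downhill half.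

The 87 classes computed alike, cut in three by their median reaction energies: in the most downhill third (-107.9 kcal/mol to -31.5 kcal/mol) the classes' saddle points lie at a median of 27%, in the middle third at 39%, in the third at the uphill end (-9.5 kcal/mol to +39.7 kcal/mol) at 51%; this step's class, at -6.2 kcal/mol, is of the last third; for related steps textbooks know this direction, the more downhill the earlier the saddle point, as the Hammond postulate.

In this step's class the bonds have come within 4 points of the class's median in eight of ten or more of the steps: so much to allow for on a next step of the class; less far the more downhill that next step is.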